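The allyl boronate `[CH2:1]=[CH:3][CH2:8][B:2]1OCCO1` carries its boron, B2, inside a five-membered ring, bonded to two ring oxygens and to the methylene carbon C8. C8 is joined to C3, and C3 is doubly bonded to the terminal methylene carbon C1. The aldehyde `CC[CH:6]=[O:4]` has an ethyl group and a hydrogen on its carbonyl carbon C6, which is doubly bonded to O4. In the product `[CH2:8]=[CH:3][CH2:1][C@H:6](CC)[O:4][B:2]1OCCO1` the oxygen O4 sits on boron and C6 bears the allyl chain through C1. Two bonds form, C1-C6 and B2-O4, and the bond C8-B2 breaks. As drawn, C3-C8 rises to a double bond, C1-C3 drops to a single bond, and O4-C6 drops to a single bond. The reacting atoms B2, O4, C6, C1, C3 and C8 close a ring of six atoms at the transition state, and its shape is a chair.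

From the structures alone a forecaster reasoned as follows. The forecaster thought that the carbonyl oxygen would be drawn to the boron despite the two alkoxy groups on it. It reasoned that the tightening of this contact would pull electron density out of the carbonyl group, so that the carbonyl carbon should become a better target for the allyl terminus. The bond from boron to the methylene carbon was expected to respond only afterwards, since the allyl unit could keep its anchor until the electron flow around the ring demanded release. The whole event was expected to pass through one saddle and to have no intermediate. The forecaster argued that a strongly downhill step with the boron-oxygen work done up front should place the saddle in a central position. For the height of the climb, the forecaster judged that a small aldehyde and a flexible allyl unit would keep the cost down, while the cyclic boronate should be less reactive than an open one.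

The path is now followed from the reactant end to the product end. Two conventions apply: unless something else is named, an energy here is an electronic energy at B3LYP-D3(BJ)/def2-SVP in the gas phase, and a barrier is counted from the complex of the two partners, and by bond order is meant the Wiberg bond order in the IAO basis. The place to look on the reactant side is the contact between the carbonyl oxygen and boron, beside the distance between the two carbon termini: at 25% of the stretch of the path in which the bonds change the electronic energy at B3LYP-D3(BJ)/def2-SVP in the gas phase is 7.4 kcal/mol above the complex of the two partners, with C1-C6 at 2.76 Å (bond order 0.07), B2-O4 at 1.80 Å (0.42), C8-B2 at 1.62 Å (0.86). Further on, the transition state comes at 50% of the stretch of the path in which the bonds change. Concerning its character, the blind forecast that the transition state would be central does not hold: judged by how far the bond changes have come, the transition state is early. The top of the climb corresponds to a barrier in electronic energy above the complex of the two partners at B3LYP-D3(BJ)/def2-SVP in the gas phase that comes to 9.1 kcal/mol, and on the same geometry a second treatment yields a barrier in electronic energy above the complex of the two partners at ωB97M-V/def2-TZVP//B3LYP-D3(BJ)/def2-SVP in the gas phase that comes to 12.2 kcal/mol. As to the height, the blind forecast of 14.0 kcal/mol for the barrier in electronic energy above the complex of the two partners at B3LYP-D3(BJ)/def2-SVP in the gas phase lies 4.9 kcal/mol over the calculated value. Beyond the saddle the bond from boron to its former methylene carbon deserves attention, along with the new carbon-carbon link: at 97% of the stretch of the path in which the bonds change the electronic energy at B3LYP-D3(BJ)/def2-SVP in the gas phase is 19.9 kcal/mol below the complex of the two partners, with C1-C6 at 1.56 Å (bond order 0.95), B2-O4 at 1.36 Å (1.11), C8-B2 at 2.36 Å (0.11). Turning to the sequence of the two bonds at boron: the blind forecast that B2-O4 would change before C8-B2 along the path holds: along the path B2-O4 changes before C8-B2. The forecast that the path would run in one stage holds: the path has a single stage.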